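`C[S@:6](=[N:9]S(=O)(=O)CC#N)[C:4](C)(C)[CH3:1]`

H1-N9 has to be made, and H1-C1 and C4-S6 have to be broken, in `C[S@:6](=[N:9]S(=O)(=O)CC#N)[C:4](C)(C)[CH3:1]>>C[S:6][NH:9]S(=O)(=O)CC#N.C[C:4](C)=[CH2:1]`. The step drawn here, read from left to right, is a syn elimination of a sulfilimine over five centres, the nitrogen taking the beta hydrogen, giving an alkene and a sulfenamide. The left side is one molecule, the sulfilimine. Its sulfur, S6, carries three groups: a methyl group, the carbon C4, and N9, which is drawn with a double bond to sulfur. S6 is a stereocentre as drawn. C4 is bonded to three methyl carbons as well as to S6; C1 is one of those three, and H1 is one of the hydrogens on C1. N9 bears a sulfonyl group, and the sulfonyl sulfur carries a methylene group that ends in a cyano group. The right side is two molecules. One is the sulfenamide, in which S6 has only two neighbours, its methyl group and N9, and the sulfur-nitrogen link is drawn single. N9 has three neighbours there: S6, the former H1 and the sulfonyl sulfur. With two neighbours, S6 is no longer a stereocentre. The other molecule is the alkene, isobutene, in which C1-C4 rises to a double bond. C1 is its methylene end, and C4 holds the other two methyl groups. The comparison is of electronic energies in the gas phase; the two levels differ in how the energy is computed, not in the structures: the geometries are those of B3LYP-D3(BJ)/def2-SVP; reaction energies are differences between the separate, relaxed molecules of the two sides. From B3LYP/def2-SVP to B3LYP-D3(BJ)/def2-SVP this step's reaction energy goes from -6.1 kcal/mol to 4.9 kcal/mol; the shift is +11.0 kcal/mol; so the reaction energy changes sign with the level. Within the class, over 95 counted steps, the shift has its median at +6.2 kcal/mol; +5.5 kcal/mol to +9.0 kcal/mol holds eight of ten; this step, one of those counted, lies over that span. For a further step of this class, the reaction energy at B3LYP-D3(BJ)/def2-SVP is estimated as the one at B3LYP/def2-SVP plus 6.2 kcal/mol, usually to within 2.8 kcal/mol (how far that span reaches from its median); the margin is on the shift between the two levels alone, not on how accurate either level is. This step by the rule: -6.1 kcal/mol plus 6.2 kcal/mol comes to 0.1 kcal/mol; the calculation at B3LYP-D3(BJ)/def2-SVP has 4.9 kcal/mol, 4.8 kcal/mol away, outside the margin; if the 6.2 kcal/mol is left out, the gap comes to 11.0 kcal/mol.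

How often such an estimate holds was counted on some computed cases of the class; for further cases it may hold less often.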